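What can be read off the drawing before any number is asked for? The reaction is `C[C:9]#[N+:6][CH2-:1].C/[CH:2]=[CH:4]\OC(F)(F)F>>C[C:9]1=[N:6][CH2:1][C@H:4](OC(F)(F)F)[C@@H:2]1C`. Two bonds form, C9-C2 and C1-C4. C4 carries the trifluoromethoxy group and C2 carries a methyl group. The group that varies stands directly on C4, an atom that takes part in C1-C4. In the second reaction the alkene is `C/C=C\C(F)(F)F`, with a trifluoromethyl group in that place. The reactant `[CH2-][N+]#CC` is common to both.

What should this swap do? The forecaster reasoned that the C1 end would act as the nucleophile (probably a mistake, as the nucleophilic end of a simple nitrile ylide is usually the nitrile carbon, here C9) and would seek an alkene with a low empty orbital. It reasoned that the trifluoromethyl group would pull that orbital down because it lacked a lone pair to push back. The oxygen lone pair of the trifluoromethoxy group was expected to donate into the double bond and cancel part of the withdrawal. Having taken C1 for the nucleophile, the forecaster thought that the bond to C4 would suit the trifluoromethyl alkene poorly; that supposed mismatch should trim the advantage and should leave it standing. The forecaster concluded that the trifluoromethyl member would have the lower barrier and named a size for the gap.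

Unless something else is named, barriers are counted from the separated molecules and given in electronic energy, in the gas phase, at ωB97M-V/def2-TZVP//B3LYP-D3(BJ)/def2-SVP. The blind forecast that the trifluoromethyl member would have the lower barrier holds: the barrier in electronic energy above the separated molecules at ωB97M-V/def2-TZVP//B3LYP-D3(BJ)/def2-SVP in the gas phase for the trifluoromethyl member, 2.1 kcal/mol, is lower than that for the trifluoromethoxy member, 7.7 kcal/mol. On the width of the gap, the blind forecast of 3.0 kcal/mol for the gap by which the trifluoromethyl member would lie below the other, both barriers taken in electronic energy above the separated molecules at ωB97M-V/def2-TZVP//B3LYP-D3(BJ)/def2-SVP in the gas phase, came out 2.6 kcal/mol too small. Put as one figure, the barrier in electronic energy above the separated molecules at ωB97M-V/def2-TZVP//B3LYP-D3(BJ)/def2-SVP in the gas phase of the trifluoromethoxy member lies 5.6 kcal/mol above that of the trifluoromethyl member.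

Does that gap hang on the method? The barrier in electronic energy above the separated molecules at B3LYP-D3(BJ)/def2-SVP in the gas phase for the trifluoromethoxy member, 4.9 kcal/mol, is higher than that for the trifluoromethyl member, -1.4 kcal/mol. And where does each step end? The reaction energy in electronic energy between the separate, relaxed molecules of the two sides at ωB97M-V/def2-TZVP//B3LYP-D3(BJ)/def2-SVP in the gas phase for the trifluoromethoxy member, -78.8 kcal/mol, is higher than that for the trifluoromethyl member, -80.0 kcal/mol.

What has to be known next is what the transition states look like. Charges are IAO charges and bond orders are Wiberg bond orders in the IAO basis, at B3LYP-D3(BJ)/def2-SVP. How far has C1-C4 come, the bond that forms on the substituted carbon, and how far C9-C2? The two members are about the same in the share of its change in bond order that C9-C2 has made, the share of its change in bond order that C1-C4 has made, the charge on C9 and the charge on C1, all at the transition state. Within one member, C9-C2 and C1-C4 are about equally far along at the transition state of the trifluoromethoxy member. On the position along the path, the transition state is early in both members.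

That leaves the two alkene carbons. What charge sits on C4, the atom that carries the varied group? The charge on C4 at the transition state of the trifluoromethoxy member, -0.03 e, is more positive than that at the transition state of the trifluoromethyl member, -0.27 e. And on C2, the atom that carries the methyl group? The charge on C2 at the transition state of the trifluoromethoxy member, -0.15 e, is more negative than that at the transition state of the trifluoromethyl member, -0.10 e.

Does the charge on C2 go along with the barrier here?

In this pair the lower barrier in electronic energy above the separated molecules at ωB97M-V/def2-TZVP//B3LYP-D3(BJ)/def2-SVP in the gas phase goes with the less negative charge on C2 at the transition state.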